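Bonds to sort out in `Cl[C:2]1=[CH:8]C[CH:1]=[CH:3]1.C1CC[C:5](=[S:9])CC1>>Cl[C:2]1=[CH:3][C@H:1]2C[C@@H:8]1[S:9][C:5]21CCCCC1`: C1-C5 forms and C8-S9 forms, each joining an atom of one molecule to an atom of the other. The step drawn here, read from left to right, is a hetero-Diels-Alder reaction of a diene with a thiocarbonyl compound.

The diene `Cl[C:2]1=[CH:8]C[CH:1]=[CH:3]1` is a five-membered carbon ring with double bonds C2-C8 and C1-C3, and a methylene carbon links C1 and C8. Chlorine is on C2, while C1, C3 and C8 each carry one hydrogen. The thiocarbonyl compound `[S:9]=[C:5]1CCCCC1` is a six-membered carbon ring in which C5 has a double bond to S9. C5 has two ring carbons as its other neighbours, and S9 has no other neighbour.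

The product is `Cl[C:2]1=[CH:3][C@H:1]2C[C@@H:8]1[S:9][C:5]21CCCCC1`, a bicyclic sulfide. Its new six-membered ring runs C1, C3, C2, C8, S9, C5, and the methylene carbon bridges C1 and C8. C5-S9 drops to a single bond, C2-C8 drops to a single bond, and C1-C3 drops to a single bond. C3-C2 rises to a double bond, with chlorine on C2 and hydrogen on C3. C5 is a spiro centre, shared with the cyclohexane ring. C1 and C8 are stereocentres as drawn, each with one hydrogen. S9 has two carbon neighbours, C5 and C8.

The geometries come from B3LYP-D3(BJ)/def2-SVP and stay the same at both levels; all energies are electronic energies in the gas phase; reaction energies are differences between the separate, relaxed molecules of the two sides. This step's reaction energy reads -28.1 kcal/mol at B3LYP-D3(BJ)/def2-SVP and -21.7 kcal/mol at B3LYP-D3(BJ)/def2-TZVP, a shift of +6.4 kcal/mol. For this class (160 counted steps), the median shift is +5.4 kcal/mol and eight of ten fall between +4.4 kcal/mol and +6.3 kcal/mol; this step, one of those counted, lies over that span. For a further step in this class, the class's rule gives that step's reaction energy at B3LYP-D3(BJ)/def2-TZVP as the one at B3LYP-D3(BJ)/def2-SVP plus 5.4 kcal/mol, allowing 1.0 kcal/mol, that span's farthest reach from its median; such a margin covers the move from one level to the other and says nothing of the error left at the second. On this step: -28.1 kcal/mol plus 5.4 kcal/mol gives -22.7 kcal/mol; the calculation at B3LYP-D3(BJ)/def2-TZVP has -21.7 kcal/mol, a gap of 1.0 kcal/mol, inside the margin; without the median shift the two values lie 6.4 kcal/mol apart; since the margin is the span's longer side, a step beyond the end nearer the median can still lie inside it. With the geometries unchanged, a better level, ωB97M-V/def2-TZVP, gives this step a reaction energy of -30.0 kcal/mol.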